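`COC[C:5](COC)=[C:3]=O.C[C:2]#[CH:4]`

Two methoxymethyl groups sit on C5 of the ketene `COC[C:5](=[C:3]=O)COC`, each joined to C5 through its methylene carbon, with an ether oxygen on that methylene carbon. C5 carries no hydrogen. Next to C5 stands C3, the central ketene carbon, which holds an oxygen by a double bond and has no other substituent. The partner is propyne, `[CH:4]#[C:2]C`: C2 bears the methyl group, C4 bears one hydrogen, and a triple bond links them. With the labels on, the whole step reads `COC[C:5](COC)=[C:3]=O.C[C:2]#[CH:4]>>COC[C:5]1(COC)[C:3](=O)[CH:4]=[C:2]1C`. The step drawn here, read from left to right, is a [2+2] cycloaddition of a ketene with an alkyne to a cyclobutenone.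

Two new carbon-carbon bonds are needed. C5-C2 forms between the ketene carbon with the two methoxymethyl groups and the alkyne carbon with the methyl group. C3-C4 forms between the central ketene carbon and the alkyne carbon with the hydrogen. In the same step C5-C3, drawn as a double bond in the ketene, drops to a single bond. C4-C2, drawn as a triple bond in propyne, ends as a double bond. The carbon-oxygen double bond at C3 stands on both sides of the arrow, and no bond to hydrogen is made or broken. What is new in the product `COC[C:5]1(COC)[C:3](=O)[CH:4]=[C:2]1C` is a four-membered carbon ring of C5, C3, C4 and C2. C5 is now a ring carbon with four carbon neighbours, C3 is a ketone carbon, and C4 and C2 are the two alkene carbons of the ring, bearing the hydrogen and the methyl group.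

Counted from the separated molecules: electronic energies, gas phase, geometries from B3LYP-D3(BJ)/def2-SVP throughout. Between B3LYP-D3(BJ)/def2-SVP and ωB97M-V/def2-TZVP this step's barrier moves by +8.1 kcal/mol: from 20.4 kcal/mol to 28.5 kcal/mol. The class's own record, 51 steps computed alike: a median move of +6.7 kcal/mol, eight of ten from +5.7 kcal/mol to +7.8 kcal/mol: this step lies over the upper end of that span. For a next step of this class computed alike: add the class's median to the barrier at B3LYP-D3(BJ)/def2-SVP and allow for 1.1 kcal/mol: in eight of ten or more of these steps the sum lay that near the barrier at ωB97M-V/def2-TZVP. This step's own sum, 27.1 kcal/mol, misses its barrier at ωB97M-V/def2-TZVP by 1.4 kcal/mol: more than the allowance; taken as it is, the barrier at B3LYP-D3(BJ)/def2-SVP misses that at ωB97M-V/def2-TZVP by 8.1 kcal/mol; this step is one of the 51 steps counted.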